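Which bonds change in this step, between which labelled atoms, and what sits at the reacting atoms?

The reactant `C1CCN(/[CH:3]=[CH:8]\[O:1][CH2:9][CH:5]=[CH2:7])C1` carries the nitrogen of a pyrrolidine ring on C3 and the oxygen O1 on C8. C3 and C8 are joined by a double bond, each bears one hydrogen, and the nitrogen and O1 stand cis across that bond as drawn. O1 also bears an allyl group, with its methylene C9 on the oxygen, then C5, then the terminal methylene C7. The product is `C1CCN([C@@H:3]([CH2:7][CH:5]=[CH2:9])[CH:8]=[O:1])C1`.

The step drawn here, read from left to right, is a Claisen-type [3,3]-sigmatropic rearrangement of an allyl vinyl or allyl aryl ether, sulfide or amine.

C3-C7 forms, joining the carbon that bears the nitrogen to the terminal methylene of the allyl group. O1-C9 breaks, and O1 leaves the allyl group. C8-O1 rises to a double bond, and C8, with its one hydrogen, is now an aldehyde carbon. C3-C8 drops to a single bond. C9-C5 rises to a double bond, and C5-C7 drops to a single bond. C9 is now the terminal methylene of the allyl chain, and C7 is the methylene attached to C3. As drawn, C3 of the product is a stereocentre bearing hydrogen, the ring nitrogen, C7 and C8.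

A solvent model enters by single points alone, on the geometries optimised in the gas phase; the barriers told here are electronic energies, all at B3LYP-D3(BJ)/def2-SVP; every barrier is taken from the reactant at its lowest located minimum. This step's barrier stands at 20.5 kcal/mol in the gas phase and at 19.7 kcal/mol in a conductor-like polarizable continuum model of toluene: the change of medium shifts the barrier by -0.8 kcal/mol. Taking the 2,229 counted steps of the class together, the shifts centre on a median of -0.6 kcal/mol, with eight of ten inside -1.1 kcal/mol to -0.1 kcal/mol; this step, itself counted, lies within that span. If a further step of this class is in question, take 0.6 kcal/mol off the value in the gas phase, and the result estimates that step's barrier in the conductor-like model of toluene; that estimate has a margin of 0.5 kcal/mol (so far does the span reach from its median); no error of a continuum model is in that margin, only the spread of the shift; at 0.5 kcal/mol the margin is over half of the median's 0.6 kcal/mol: the rule says which way the barrier shifts rather than how far. With this step's own numbers the rule reads 20.5 kcal/mol less 0.6 kcal/mol, or 19.9 kcal/mol, while the conductor-like model of toluene gives 19.7 kcal/mol, so that 0.2 kcal/mol lies between the two, inside the margin; had nothing been taken off, 0.8 kcal/mol would lie between the two. This step's gas-phase barrier is better taken from ωB97M-V/def2-TZVP, which on the same geometries gives 28.7 kcal/mol.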